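`CC(=O)/[CH:3]=[N+:2](/C)[CH2-:5].O=[N+]([O-])[CH:1]=[CH2:7]>>CC(=O)[C@@H:3]1[N:2](C)[CH2:5][C@@H:1]([N+](=O)[O-])[CH2:7]1`

`C/[N+:2]([CH2-:5])=[CH:3]/[C:6](C)=O.C[Se][CH:1]=[CH2:7]>>C[Se][C@@H:1]1[CH2:5][N:2](C)[C@@H:3]([C:6](C)=O)[CH2:7]1`

Taken from left to right as drawn, the one reaction is a 1,3-dipolar cycloaddition of an azomethine ylide to an alkene and so is the other.

In both the nitro member and the methylseleno member, the left-hand side holds the same azomethine ylide, a chain of C5, N2 and C3. C5 is a methylene end with a formal negative charge; N2 bears a methyl group and a formal positive charge and is doubly bonded to C3; C3 carries an acetyl group. Beside the ylide stands an alkene with a double bond between C1 and C7, where C7 is a methylene end. The right-hand side of each reaction is a single molecule with a five-membered ring of N2, C3, C7, C1 and C5. Two bonds form, C3-C7 and C5-C1, and they close this ring. C7-C1 drops to a single bond. The double bond between C3 and N2 is gone as well, and neither N2 nor C5 carries a formal charge on the right-hand side. The one changed group stands on C1: the nitro member has a nitro group there, bonded through nitrogen, and the methylseleno member a methylseleno group, bonded through selenium. C1 is one of the atoms whose bonds change. On both sides of each reaction the group sits directly on that atom, an alkene carbon on the left-hand side and a ring carbon between C5 and C7 on the right-hand side.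

Which member has the lower, that is the more negative, reaction energy is said only for differences above 1.0 kcal/mol; structures are not part of the comparison: reactants and products are those optimised at B3LYP-D3(BJ)/def2-SVP for both levels; for both members the reaction energy is taken between the separate, relaxed molecules of the two sides, right-hand side less left-hand side; the reaction energies compared are electronic ones, for the gas phase.

At B3LYP/def2-SVP the reaction energy of the nitro member is -45.0 kcal/mol and that of the methylseleno member -41.8 kcal/mol; the two differ by 3.2 kcal/mol, with the nitro member the lower.

At B3LYP-D3(BJ)/def2-SVP the nitro member shows a reaction energy of -53.3 kcal/mol, the methylseleno member one of -49.8 kcal/mol; the two differ by 3.5 kcal/mol, with the nitro member the lower.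

The methylseleno member's reaction energy less the nitro member's equals the energy of an exchange on paper, in which the methylseleno member's reaction runs forwards and the nitro member's backwards.

From B3LYP/def2-SVP to B3LYP-D3(BJ)/def2-SVP, -8.3 kcal/mol is the shift of the nitro member's reaction energy and -8.0 kcal/mol that of the methylseleno member's: the difference goes from +3.2 kcal/mol to +3.5 kcal/mol, a change of 0.3 kcal/mol.

In this class, where 381 pairs of 354 reactions are counted, a reaction energy shifts by 7.8 kcal/mol in the median, a difference by 0.7 kcal/mol (sizes only); eight in ten differences change by 1.3 kcal/mol at most; a lower member can be named at B3LYP/def2-SVP in 302 pairs: at B3LYP-D3(BJ)/def2-SVP the same member is lower in 269, the other in 2, and the call is too close in 31; this pair was itself counted.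

If a further pair from the class is to be judged, carry the difference at B3LYP/def2-SVP over unchanged; eight times out of ten the difference at B3LYP-D3(BJ)/def2-SVP lies within 1.3 kcal/mol of that; of the 302 ranked pairs the ranking survives in 269; single reaction energies are shifted at least twice as much, 7.8 kcal/mol against 0.7 kcal/mol in the median; the accuracy of either level is not what these counts test.

This pair: a change of 0.3 kcal/mol in the difference, within the 1.3 kcal/mol that covers eight pairs in ten; and the nitro member keeps the lower reaction energy from B3LYP/def2-SVP to B3LYP-D3(BJ)/def2-SVP.

How often such an estimate holds was counted on some computed cases of the class; for further cases it may hold less often.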